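On seeing the structures, the forecaster pictured an alkynyl group sliding from one carbon to another across a nitrogen atom. The reactant `C#[C:5][CH2:7][N:2]=[C:8]=O` carries its ethynyl group on the methylene carbon C7, which is bonded to N2 of the isocyanate group. In the product `C#[C:5][C:8](=O)[N:2]=[CH2:7]` the same ethynyl carbon C5 is attached to C8, the carbon that bears the oxygen atom. As drawn, C8-C5 forms and C7-C5 breaks. In the same step C7-N2 rises to a double bond and N2-C8 drops to a single bond. The four atoms C5, C7, N2 and C8 are the only ones whose bonding changes.

The forecaster reasoned that C5 would have to bridge C7 and C8 at once in a four-membered arrangement. It reasoned that an alkynyl group should migrate well, since its in-plane pi system could reach both termini and since the linear carbon would be small. The forecaster judged that a shift through such a tight four-centre geometry would be costly all the same, and it expected the good migrating ability to soften that cost only in part. From the balance of these two considerations it guessed its barrier. The forecaster assumed that reactant and product would lie close in energy, and it inferred that the transition state should stand midway between the two ends. For the lengths, the forecaster expected the breaking bond to be stretched clearly beyond an ordinary single bond. It thought the forming bond should be the longer of the two, because C5 would be approaching a carbon that was still partly cumulated.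

The calculation locates one saddle point for the shift, in which the reacting atoms form a ring of four atoms, and the path has a single stage. The mode that carries the molecule over it has a single imaginary frequency of 847i cm-1. Geometry comes before energy in this discussion. For the new bond to the isocyanate carbon, the optimised saddle point has a C8-C5 distance of 1.68 Å at the transition state, to be set beside a C8-C5 distance of 1.46 Å at the product end of the path. On this length, the blind forecast of 2.10 Å for C8-C5 at the transition state was 0.42 Å too long. The bond to the methylene carbon starts from a C7-C5 distance of 1.47 Å at the reactant end of the path, and the computed structure shows a C7-C5 distance of 1.80 Å at the transition state. The forecast of 2.00 Å for C7-C5 was 0.20 Å too long. Set side by side, C8-C5 at the transition state, 1.68 Å, is shorter than C7-C5, 1.80 Å. The guess that the forming bond would be the longer of the two did not hold.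

How far has each bond come in electronic terms? A convention is needed for that question: the bond orders are of Wiberg's kind, in the IAO basis and the charges are IAO charges. The analysis assigns the saddle point a C8-C5 bond order of 0.68 at the transition state and a C7-C5 bond order of 0.55. The two bonds of the ring that only change their order show a C7-N2 bond order of 1.22 and an N2-C8 bond order of 1.39. Expressed as progress, C8-C5 stands at 66% of its change in bond order, and C7-C5 stands at 49% of its change in bond order. For the pair as a whole, the two forming and breaking bonds have made 57% of their change in bond order on average, with a synchronicity of 0.84 at the transition state. Regarding the place of the saddle point along the path, the blind forecast that the transition state would be central holds: the transition state is central.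

The charges on the migrating carbon and on its two termini can be followed in the same way. C5 carries -0.04 e on C5 at the reactant end of the path and -0.13 e on C5 at the transition state. For the methylene carbon the analysis returns -0.13 e on C7 at the reactant end of the path and 0.02 e on C7 at the transition state. The isocyanate carbon has 0.51 e on C8 at the reactant end of the path and 0.45 e on C8 at the transition state.

What remains is the height of the saddle point, and here a statement of convention is due: what follows is electronic energy at B3LYP-D3(BJ)/def2-SVP in the gas phase wherever nothing else is named, with each barrier counted from the minimum at the reactant end of the path. Between the two minima the calculation finds a 19.0 kcal/mol reaction energy in electronic energy between the minima at the two ends of the path at B3LYP-D3(BJ)/def2-SVP in the gas phase. At this level the product lies further above the reactant than the forecaster had assumed. The height itself was evaluated in three ways. One of them yields a barrier in electronic energy above the minimum at the reactant end of the path at M06-2X/def2-TZVP//B3LYP-D3(BJ)/def2-SVP in the gas phase that comes to 83.7 kcal/mol. Another yields a barrier in electronic energy above the minimum at the reactant end of the path at ωB97M-V/def2-TZVP//B3LYP-D3(BJ)/def2-SVP in the gas phase that comes to 81.3 kcal/mol. The remaining evaluation leads to a barrier in electronic energy above the minimum at the reactant end of the path at B3LYP-D3(BJ)/def2-SVP in the gas phase that comes to 80.5 kcal/mol. As to that quantity, the blind forecast of 45.0 kcal/mol for the barrier in electronic energy above the minimum at the reactant end of the path at B3LYP-D3(BJ)/def2-SVP in the gas phase was 35.5 kcal/mol too low.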